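`C/[N:6]=[N+:4](\C)[N-:3]C(=O)C(F)(F)F.Cl[C:1]#[CH:9]>>C[N:6]1[N:4](C)[N:3](C(=O)C(F)(F)F)[CH:9]=[C:1]1Cl`

`CCC[N-:3]/[N+:4](C)=[N:6]/C.Cl[C:1]#[CH:9]>>CCC[N:3]1[N:4](C)[N:6](C)[C:1](Cl)=[CH:9]1`

The two reactions drawn here belong to one class: read from left to right, each is a 1,3-dipolar cycloaddition of an azimine to an alkyne.

In both reactions the alkyne is the same molecule, chloroacetylene, `[CH:9]#[C:1]Cl`, with chlorine on C1 and hydrogen on C9, and the azimine core is the same: a chain of three nitrogen atoms, N6, N4 and N3, drawn with a double bond N6-N4, a single bond N4-N3, a positive formal charge on N4 and a negative one on N3. N6 and N4 each carry a methyl group. In the trifluoroacetyl member and in the propyl member alike, N6-C1 forms and N3-C9 forms, closing the ring. No bond breaks as drawn. N6-N4 drops to a single bond, and the triple bond C1-C9 becomes a double bond. The one group that is changed stands on N3, a terminal atom of the nitrogen chain and one of the two atoms that take on a new bond: the trifluoroacetyl member has a trifluoroacetyl group there, joined through its carbonyl carbon, and the propyl member has an unbranched propyl group. Each product is a neutral five-membered ring of N3, N4, N6, C1 and C9, with a carbon-carbon double bond between C1 and C9, chlorine on C1, methyl groups on N6 and N4, and the group of its member on N3.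

Which barrier is the lower is said only for gaps over 1.0 kcal/mol; the energies in both media rest on the geometries optimised in the gas phase; the numbers compared are electronic energies at B3LYP-D3(BJ)/def2-SVP; a barrier means, for both members, the height above the separated molecules.

The trifluoroacetyl member's barrier stands at 6.3 kcal/mol and the propyl member's at 12.4 kcal/mol in the gas phase, a gap of 6.1 kcal/mol with the trifluoroacetyl member as the lower.

For the trifluoroacetyl member the barrier in a conductor-like polarizable continuum model of acetonitrile is 11.6 kcal/mol, for the propyl member it is 14.9 kcal/mol: the trifluoroacetyl member has the lower barrier, by 3.3 kcal/mol.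

With the change of medium the trifluoroacetyl member's barrier moves by +5.3 kcal/mol and the propyl member's by +2.5 kcal/mol: the gap (the propyl member's barrier less the trifluoroacetyl member's) goes from +6.1 kcal/mol to +3.3 kcal/mol and so moves by 2.8 kcal/mol.

With 354 pairs of 297 reactions of this class counted, the same change of medium moves a barrier by 3.7 kcal/mol in the median and a pair's gap by 1.1 kcal/mol, sizes without sign; eight of ten gaps move by 2.1 kcal/mol or less; of the 213 pairs whose gap is called in the gas phase, the order in the conductor-like model of acetonitrile is the same in 173, the reverse in 2 and too close to call in 38; this pair is among those counted.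

When a further pair of the class is taken up, what the gap is in the gas phase serves as the estimate in the conductor-like model of acetonitrile, and eight of ten stay within 2.1 kcal/mol of that; a single barrier is another matter: its median move, 3.7 kcal/mol, is at least twice the gap's, 1.1 kcal/mol; these numbers leave aside how near the continuum model comes to the truth.

Worked on this pair: a move of 2.8 kcal/mol, beyond the allowance of 2.1 kcal/mol; and the order stands: the lower barrier is the trifluoroacetyl member's in the gas phase and in the conductor-like model of acetonitrile.

How often such an estimate holds was counted on some computed cases of the class; for further cases it may hold less often.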